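`CC(=O)OC[C:1]1=[CH:3][C@H:6](C)[S:9](=O)(=O)[CH2:5]1>>CC(=O)OC[C:1](/[CH:3]=[CH:6]/C)=[CH2:5].O=[S:9]=O`

`C[C@H:6]1[CH:3]=[C:1](C(F)F)[CH2:5][S:9]1(=O)=O>>C/[CH:6]=[CH:3]/[C:1](C(F)F)=[CH2:5].O=[S:9]=O`

Read from left to right, both reactions drawn here are of one class: each is a cheletropic loss of sulfur dioxide from a 3-sulfolene to a diene.

What stays the same in the acetoxymethyl member and the difluoromethyl member is the ring and every reacting atom. Each reactant is a five-membered ring of four carbon atoms and one sulfur atom. S9 carries two oxygens and is bonded to C5, a methylene carbon, and to C6, a stereocentre bearing a methyl group; C1 and C3 share the ring's carbon-carbon double bond. In both reactions two bonds break, C6-S9 and C5-S9, and S9 departs with its two oxygens. The chain of C5, C1, C3 and C6 stays intact, and no new pair of atoms becomes bonded. C1-C5 rises to a double bond, C6-C3 rises to a double bond, and C3-C1 drops to a single bond. The one group that is changed stands on C1: the acetoxymethyl member carries an acetoxymethyl group there, the difluoromethyl member a difluoromethyl group. C1 keeps its three neighbours and is itself an end of neither breaking bond; it is bonded directly to C5, an end of C5-S9. Each member gives sulfur dioxide and an open-chain diene, with C5 as its methylene end and the methyl group on C6.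

Every barrier below is an electronic energy at B3LYP-D3(BJ)/def2-SVP; a gap is called only where it is larger than 1.0 kcal/mol; either member's barrier starts from the reactant at its lowest located minimum; one set of geometries, from the gas phase, serves both media. The acetoxymethyl member comes to a barrier of 16.2 kcal/mol in the gas phase, the difluoromethyl member to one of 19.2 kcal/mol; between the two lies a gap of 3.0 kcal/mol, the acetoxymethyl member being the lower. In a conductor-like polarizable continuum model of toluene the calculation gives 17.6 kcal/mol for the acetoxymethyl member and 19.8 kcal/mol for the difluoromethyl member; the gap is 2.2 kcal/mol, and the lower barrier is the acetoxymethyl member's. The acetoxymethyl member's barrier moves by +1.4 kcal/mol from the gas phase to the conductor-like model of toluene, the difluoromethyl member's by +0.6 kcal/mol; the gap, the difluoromethyl member's barrier less the acetoxymethyl member's, goes from +3.0 kcal/mol to +2.2 kcal/mol: a move of 0.8 kcal/mol. Taking the counted pairs of the class together, 397 pairs of 293 reactions, a gap moves by 0.4 kcal/mol in the median where a barrier moves by 0.6 kcal/mol (sizes alone), and by 0.8 kcal/mol or less in eight pairs of ten; of the 225 pairs whose gap is called in the gas phase, the order is kept in the conductor-like model of toluene by 197, turned round by none and too close to call for 28; this pair is among those counted. With a further pair of the class in view, the gap in the conductor-like model of toluene is estimated as the gap in the gas phase, plus or minus 0.8 kcal/mol in eight cases of ten; a single barrier moves further, though by less than twice as much: 0.6 kcal/mol in the median against 0.4 kcal/mol; these numbers leave aside how near the continuum model comes to the truth. This pair's own move of the gap, 0.8 kcal/mol, lies within the 0.8 kcal/mol of eight in ten; the pair's order holds: the acetoxymethyl member has the lower barrier in the gas phase and in the conductor-like model of toluene.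

How often such an estimate holds was counted on some computed cases of the class; for further cases it may hold less often.

Outside that comparison, on the same geometries, the more reliable ωB97M-V/def2-TZVP gives gas-phase barriers of 30.7 kcal/mol for the acetoxymethyl member and 32.5 kcal/mol for the difluoromethyl member. In toluene, by the same solvent shifts as above, they become 32.1 kcal/mol for the acetoxymethyl member and 33.1 kcal/mol for the difluoromethyl member, so there the two barriers are too close to rank.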